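In the reaction as drawn, `C[N+:2](C)([CH2:1][CH3:4])[CH-:9]CC#N>>[CH2:4]=[CH2:1].C[N:2](C)[CH2:9]CC#N`, the nitrogen N2 carries the formal positive charge and four carbon groups: two methyl groups, an ethyl group bonded through C1, and C9. Right beside it, C9 carries the formal negative charge, one hydrogen and a methylene arm that ends in the cyano group. The step drawn here, read from left to right, is an alpha',beta elimination of a free ammonium ylide over five centres, the ylide carbon taking the beta hydrogen, giving an alkene and a tertiary amine. The hydrogen in question is H4, one of the three on C4, the methyl end of the ethyl group. H4 passes from C4 to C9: the H4-C4 bond breaks and the H4-C9 bond forms. The C1-N2 bond breaks as well, and C4-C1 rises to a double bond. C1 and C4 leave as ethene. In the amine, N2 and C9 bear no formal charge, and C9 is a methylene carbon with the former H4 beside the hydrogen it had. Every structure stays as optimised in the gas phase; a solvent model changes the energy alone; barriers are heights above the reactant at its lowest located minimum; all barriers rest on electronic energies from B3LYP-D3(BJ)/def2-SVP. This step's barrier is 10.3 kcal/mol in the gas phase and 13.9 kcal/mol in a conductor-like polarizable continuum model of acetonitrile, and the shift is +3.6 kcal/mol. Looking at all 35 counted steps of this class, the shifts centre on a median of +6.3 kcal/mol, with eight of ten inside +4.5 kcal/mol to +7.9 kcal/mol; this step belongs to those counted and lies below that span. As for a further step of this class, the estimate of the barrier in the conductor-like model of acetonitrile is the value in the gas phase plus 6.3 kcal/mol, the margin being 1.8 kcal/mol (so far does the span reach from its median); the margin tells how well the one medium's barrier can stand in for the other's, nothing on the continuum model's accuracy. With this step's own numbers the rule reads 10.3 kcal/mol plus 6.3 kcal/mol, or 16.6 kcal/mol, while the conductor-like model of acetonitrile gives 13.9 kcal/mol; the two lie 2.7 kcal/mol apart, outside the margin; without the 6.3 kcal/mol of the rule the gap is 3.6 kcal/mol.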